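What barrier does the step `CCC/[N:5]=[CH:2]/[N:6](C)[C:7](=O)CC>>CCC[N:5](/[CH:2]=[N:6]/C)[C:7](=O)CC` face, and what does its transition state look like?

The forecaster pictured one concerted shift through a cyclic arrangement of C7, N5, C2 and N6. As drawn, from left to right, this step is a 1,3-shift of an acyl group between the two nitrogens of an amidine. In the reactant N5 carries the propyl group and is double-bonded to C2, and N6 carries the methyl group and the propanoyl group. In the product N5 carries the propyl and propanoyl groups, and N6 keeps the methyl group beside its double bond to C2. C7-N5 forms and C7-N6 breaks, while N6-C2 rises to a double bond and C2-N5 drops to a single bond.

The forecaster reasoned that the lone pair of N5 would attack C7 and that C7-N6 would lengthen in the same motion. It argued that the carbonyl oxygen would make C7 electrophilic. The forecaster thought the same oxygen could stabilise the partly tetrahedral character of C7 at the transition state. It also reasoned that the amidine pi system would spread the developing charges over both nitrogens. Against this help the forecaster reasoned that the approach of the lone pair to C7 would be awkward and that C7 would have to be bound briefly to both nitrogens. The barrier should then lie above a simple rotation and below a bond homolysis.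

For the shape of the transition state, the forecaster assumed that the propyl and methyl groups would act as simple alkyl groups and that reactant and product would be close in energy. It inferred that the transition state should sit midway between them. The forecaster expected C7-N5 and C7-N6 to be nearly equal in length there and both stretched beyond a normal amide bond. C7-N6 should be the slightly longer of the two.

Now to the calculation, starting with the energies. For these, unless the sentence names something else, read every energy as electronic energy at B3LYP-D3(BJ)/def2-SVP in the gas phase and every barrier as measured from the reactant at its lowest located minimum. The overall balance of the step is a reaction energy that comes to -0.1 kcal/mol between the reactant and the product, each at its lowest located minimum, in electronic energy at B3LYP-D3(BJ)/def2-SVP in the gas phase. Between the two ends, the step must cross a 39.0 kcal/mol barrier above the reactant at its lowest located minimum, in electronic energy at B3LYP-D3(BJ)/def2-SVP in the gas phase. The blind forecast of 28.0 kcal/mol for the barrier in electronic energy above the reactant at its lowest located minimum at B3LYP-D3(BJ)/def2-SVP in the gas phase proved 11.0 kcal/mol too low.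

Next come the bonds to C7. The breaking bond stands at the start with C7-N6 at 1.41 Å at the reactant end of the path, and the optimised structure of the saddle has C7-N6 at 1.73 Å at the transition state. The forecast of 1.93 Å for C7-N6 proved 0.20 Å too long. The same saddle structure has C7-N5 at 1.75 Å. The forecast of 1.90 Å for C7-N5 proved 0.15 Å too long, which counts as a hit. The forming bond ends with C7-N5 at 1.41 Å at the product end of the path. Side by side, C7-N5 at the transition state, 1.75 Å, and C7-N6, 1.73 Å, are about the same.

The electronic structure comes next, and for it the charges are IAO charges and the bond orders are of Wiberg's kind, in the IAO basis. For the nitrogen that receives the acyl group, the charges are -0.33 e on N5 at the reactant end of the path and -0.25 e on N5 at the transition state. For the nitrogen that gives it up, they are -0.16 e on N6 at the reactant end of the path and -0.23 e on N6 at the transition state. For the acyl carbon, they are 0.43 e on C7 at the reactant end of the path and 0.44 e on C7 at the transition state.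

How far have the bonds come? The two bonds to C7 show a bond order of 0.57 for C7-N5 and a bond order of 0.58 for C7-N6. Within the amidine unit stand a bond order of 1.45 for N6-C2 and a bond order of 1.46 for C2-N5. Measured along the path, C7-N5 has covered 51% of the way to its product bond order, and C7-N6 has covered 47% of the way to its product bond order. On average the two forming and breaking bonds stand at 49% of their change in bond order. As for the look of the saddle, the blind forecast that the transition state would be central holds: this is a central transition state.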